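Both reactants are drawn as five-membered rings. In `[O:3]=[C:9]1[O:1][C:6](c2ncco2)=[C:4](Cl)[C:5]1=[O:10]` the ring runs through O1, C9, C5, C4 and C6: C9 carries the carbonyl oxygen O3, C5 carries O10, C4 carries chlorine, and C6 carries an oxazol-2-yl group. In `CC(C)[C:6]1=[C:4](Cl)[C:5](=[O:10])[C:9](=[O:3])[O:1]1` an isopropyl group stands on C6, and the rest of the molecule is unchanged. Two bonds break in the step, O1-C9 and C9-C5, and C9 leaves with O3 as carbon monoxide, `[C-:9]#[O+:3]`. The open-chain product `[O:10]=[C:5]=[C:4](Cl)[C:6](=[O:1])c1ncco1` remains. O1-C6 and C4-C5 rise to double bonds, C9-O3 rises to a triple bond, and C4-C6 drops to a single bond. The group that varies therefore stands on C6, directly bonded to O1, the atom that loses its bond to C9.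

The forecaster reasoned that electron density would be pulled from O1 toward C6 as O1-C9 lengthens. The forecaster argued that a group on C6 able to delocalize that density across the developing carbonyl should ease the step. The oxazol-2-yl ring should extend the conjugation over the forming ketone and the adjacent ketene. The forecaster judged that a saturated alkyl group would stabilize this system less well. The isopropyl group was expected to help the reactant more than the transition state. The forecaster thought that the oxazol-2-yl ring would make O1 a poorer electron source, and that this would partly cancel the benefit. The forecaster expected the oxazol-2-yl member to have the lower barrier and guessed the size of the gap.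

Energies are given in electronic energy at ωB97M-V/def2-TZVP//B3LYP-D3(BJ)/def2-SVP in the gas phase, unless something else is named, and a barrier is counted from the reactant at its lowest located minimum. On the ordering of the two members, the blind forecast that the oxazol-2-yl member would have the lower barrier does not hold: the barrier in electronic energy above the reactant at its lowest located minimum at ωB97M-V/def2-TZVP//B3LYP-D3(BJ)/def2-SVP in the gas phase for the oxazol-2-yl member, 32.2 kcal/mol, is higher than that for the isopropyl member, 31.0 kcal/mol. From one member to the other, the barrier in electronic energy above the reactant at its lowest located minimum at ωB97M-V/def2-TZVP//B3LYP-D3(BJ)/def2-SVP in the gas phase of the oxazol-2-yl member lies 1.2 kcal/mol above that of the isopropyl member. As for the size of that gap, the blind forecast of 1.5 kcal/mol for the gap by which the oxazol-2-yl member would lie below the other, both barriers taken in electronic energy above the reactant at its lowest located minimum at ωB97M-V/def2-TZVP//B3LYP-D3(BJ)/def2-SVP in the gas phase, came out 2.7 kcal/mol too large.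

The bond orders are of Wiberg's kind, in the IAO basis, at B3LYP-D3(BJ)/def2-SVP. How long is O1-C9 at each transition state, how long is C9-C5 then, and how far has each bond changed? Across the pair, the two members are about the same in the O1-C9 distance, the C9-C5 distance, the share of its change in bond order that O1-C9 has made and the share of its change in bond order that C9-C5 has made, all at the transition state. Of the two breaking bonds, at the transition state of the oxazol-2-yl member, C9-C5 is less advanced than O1-C9. Along the path, the transition state is late in both members. As for where the step ends, the reaction energy in electronic energy between the separate, relaxed molecules of the two sides at ωB97M-V/def2-TZVP//B3LYP-D3(BJ)/def2-SVP in the gas phase for the isopropyl member, 19.0 kcal/mol, and that for the oxazol-2-yl member, 18.4 kcal/mol, are about the same. For comparison, the barrier in electronic energy above the reactant at its lowest located minimum at B3LYP-D3(BJ)/def2-SVP in the gas phase for the oxazol-2-yl member, 33.5 kcal/mol, is higher than that for the isopropyl member, 30.7 kcal/mol.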